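The bonds to be made and broken are read from the two sides of the reaction as drawn: `C[c:3]1[n:9][n:4][cH:6][n:1][n:5]1.CN(C)C(=O)[CH:10]=[CH2:11]>>CN(C)C(=O)[C@H:10]1[C@:3]2(C)[N:9]=[N:4][C@@H:6]([N:1]=[N:5]2)[CH2:11]1`. The step drawn here, read from left to right, is a Diels-Alder reaction of an azine with an alkene. On the left, the azine `C[c:3]1[n:9][n:4][cH:6][n:1][n:5]1` is a six-membered ring of four nitrogen atoms and two carbon atoms, running through C3, N9, N4, C6, N1 and N5. Its partner, the alkene `CN(C)C(=O)[CH:10]=[CH2:11]`, is an amide with the double bond C10-C11 attached through C10 to the carbonyl carbon. C3 bears a methyl group and C6 a hydrogen atom. C10 bears the dimethylamide group and a hydrogen atom, and C11 is a methylene end. On the right stands one molecule, `CN(C)C(=O)[C@H:10]1[C@:3]2(C)[N:9]=[N:4][C@@H:6]([N:1]=[N:5]2)[CH2:11]1`, a bicyclic adduct drawn with defined configuration at C3, C6 and C10. Two bonds form, C3-C10 and C6-C11. No bond breaks outright. C10-C11 drops to a single bond. C3-N5, C3-N9, N1-C6 and N4-C6 each drop to a single bond. N5-N1 and N9-N4 each rise to a double bond. C3 and C6 are now joined by three bridges of two atoms each: N9-N4, N5-N1 and C10-C11. One set of geometries, optimised at B3LYP-D3(BJ)/def2-SVP, serves both levels; by reaction energy is meant the difference between the separate, relaxed molecules of the two sides; electronic energies in the gas phase are used throughout. For this step the calculation gives a reaction energy of -21.7 kcal/mol at B3LYP-D3(BJ)/def2-SVP and of -24.6 kcal/mol at ωB97M-V/def2-TZVP; the shift is -2.9 kcal/mol. Within the class, over 586 counted steps, the shift has its median at -3.8 kcal/mol; -5.1 kcal/mol to -2.7 kcal/mol holds eight of ten; among those counted, this step lies inside that span. On a further step of the class, its reaction energy at B3LYP-D3(BJ)/def2-SVP less 3.8 kcal/mol stands for the one at ωB97M-V/def2-TZVP, usually to within 1.3 kcal/mol (how far the span above reaches from its median); such a margin covers the move from one level to the other and says nothing of the error left at the second. For this step the rule yields -21.7 kcal/mol less 3.8 kcal/mol, that is -25.5 kcal/mol; the value computed at ωB97M-V/def2-TZVP is -24.6 kcal/mol; the difference, 0.9 kcal/mol, is inside the margin.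

How often such an estimate holds was counted on some computed cases of the class; for further cases it may hold less often.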